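`COc1ccccc1C[S@@H+:2][SiH2-:1]`

Which bonds have to be made and broken? Si1-H2 has to be made and S2-H2 has to be broken, and you can find both atoms' partners in the reaction as drawn: `COc1ccccc1C[S@@H+:2][SiH2-:1]>>COc1ccccc1C[S:2][SiH3:1]`. The step drawn here, read from left to right, is a shift of a hydrogen from sulfur to silicon in the Lewis adduct of a silylene with a single thiol molecule, the second half of the insertion into the S-H bond, computed in the gas phase.

What are you looking at on the left? The reactant is `COc1ccccc1C[SH+:2][SiH2-:1]`, a single molecule that carries two formal charges: a plus on S2 and a minus on Si1. Where is H2 on this side? It is bonded to S2, the atom with the positive formal charge, and the drawing marks a definite configuration at that sulfur. Si1 has two hydrogens of its own here, and it is the atom with the negative formal charge. What else is attached at the reacting atoms? S2 bears a methylene group that leads to a benzene ring, and the ring has a methoxy group on the carbon next to the one holding that methylene.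

And on the right? The product is `COc1ccccc1C[S:2][SiH3:1]`, again a single molecule, and this one is neutral, with no formal charge on any atom. Si1-H2 is the new bond, which gives Si1 three hydrogens. S2-H2 is lost, which leaves S2 with two bonds as drawn and no configuration marked.

The geometries, the harmonic frequencies and the energies all come from one level, B3LYP-D3(BJ)/def2-SVP in the gas phase; the class is one in which one molecule becomes another; for both reaction energies the reactant side's energy is taken off the product side's: a difference between the reactant and the product, each at its lowest located minimum. This step's reaction energy is -42.8 kcal/mol in electronic energy and -41.8 kcal/mol with zero-point energy: a correction of +1.0 kcal/mol. Every vibration keeps some energy even at absolute zero, its zero-point energy, and the correction is the change of that energy; as many molecules leave as entered, and what changes is how stiff the vibrations are. Class aside, over 17,607 computed steps in which one molecule becomes another, none larger than 26 non-hydrogen atoms, the median of the corrections is 0.0 kcal/mol and four in five fall between -0.9 kcal/mol and +1.9 kcal/mol; for a step whose class is not counted, that gives the rule by the count of molecules: the electronic reaction energy as it stands, margin 1.9 kcal/mol. In this one class 141 steps are counted: median correction +0.8 kcal/mol, four fifths of them between +0.7 kcal/mol and +1.0 kcal/mol; the step told here stands at the upper end of that range. On a further step of the class the estimate of the reaction energy with zero-point energy is its electronic reaction energy plus 0.8 kcal/mol, with a margin of 0.2 kcal/mol (how far that range reaches from its median: at least four in five of the counted steps stay within that margin); it is the correction's spread that the margin measures: how accurate the reaction energy is at this level is another matter. Worked on this step, the rule by the count of molecules keeps -42.8 kcal/mol; the calculation has -41.8 kcal/mol; the two lie 1.0 kcal/mol apart, inside the count's margin of 1.9 kcal/mol. Worked with the class's median, -42.8 kcal/mol plus 0.8 kcal/mol comes to -42.0 kcal/mol, which lies 0.2 kcal/mol from the computed -41.8 kcal/mol, inside the class's margin of 0.2 kcal/mol; of the two the class's rule lands nearer.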